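In `O=[C:3]1[CH2:5][C@H:2](c2ccco2)[CH2:7]1>>O=[C:3]=[CH2:5].c1coc([CH:2]=[CH2:7])c1` the bonds that have to be broken are C5-C2 and C7-C3, and none has to be made between atoms that were apart. The step drawn here, read from left to right, is a [2+2] cycloreversion of a cyclobutanone to a ketene and an alkene. The reactant `O=[C:3]1[CH2:5][CH:2](c2ccco2)[CH2:7]1` has a four-membered ring of carbon atoms: the carbonyl carbon C3, the methylene carbons C5 and C7 on either side of it, and C2 across the ring from it. C2 bears one hydrogen and a furan ring, joined through the furan carbon next to the furan oxygen. The four ring bonds are C3-C5, C5-C2, C2-C7 and C7-C3, and the two that break share no atom. Each of them joins a methylene carbon to one of the two remaining ring carbons. In the ketene `[CH2:5]=[C:3]=O`, C3-C5 rises to a double bond, with the oxygen on C3 and two hydrogens on C5. In the alkene `[CH2:7]=[CH:2]c1ccco1`, C2-C7 rises to a double bond, with the furan ring and one hydrogen on C2 and two hydrogens on C7. On geometries from B3LYP-D3(BJ)/def2-SVP throughout: electronic energies in the gas phase, with barriers from the reactant at its lowest located minimum. The barrier of this step: 43.0 kcal/mol at M06-2X/def2-TZVP; 46.5 kcal/mol at ωB97M-V/def2-TZVP; the move, +3.5 kcal/mol. That move has a median of +2.2 kcal/mol in its class (44 steps computed alike) and runs from +1.9 kcal/mol to +3.2 kcal/mol in eight of ten: this step lies over the upper end of that span. For a next step of this class computed alike, add the class's median to its barrier at M06-2X/def2-TZVP and allow 1.0 kcal/mol either way for the barrier at ωB97M-V/def2-TZVP: the sum lay that near in eight of ten or more of the steps counted. Taken as it is, this step's barrier at M06-2X/def2-TZVP misses the one at ωB97M-V/def2-TZVP by 3.5 kcal/mol; with the median added the sum reads 45.2 kcal/mol and misses by 1.3 kcal/mol: outside the allowance. This step is one of the 44 steps counted.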